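In `C[Si](C)(C)O[C:5]1=[CH:7][C@@H:6](C)[S:1](=O)(=O)[CH2:3]1>>C[Si](C)(C)O[C:5](/[CH:7]=[CH:6]/C)=[CH2:3].O=[S:1]=O` I have to break C6-S1 and C3-S1. The sulfur leaves with its two oxygens as `O=S=O`. In the carbon chain left behind, C6-C7 rises to a double bond, C5-C3 rises to a double bond, and C7-C5 drops to a single bond. C6 carries a methyl group and C3 carries two hydrogens, so the two bonds to sulfur are not alike as drawn.

That was the trimethylsiloxy member. The 2-furyl member starts from `C[C@H:6]1[CH:7]=[C:5](c2ccco2)[CH2:3][S:1]1(=O)=O` and gives `[CH2:3]=[C:5](/[CH:7]=[CH:6]/C)c1ccco1`, with the same small molecule leaving. The methyl on C6, the two oxygens on S1 and the two hydrogens on C3 stand in both reactants. The change is the group on C5. The trimethylsiloxy group reaches C5 through an oxygen, the 2-furyl group through a ring carbon.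

Where does that group sit? C5 holds neither of the bonds to sulfur. It is bonded to C3, one end of a breaking bond. It is also bonded to C7, and C7 is bonded to C6, the end of the other breaking bond. So the group stands on an atom next to C3, with C7 between C5 and C6.

I write down what is open. What does the change of group do to the barrier? Which bond to sulfur has come further at the transition state of each member? Does anything show at C3, the atom beside C5?

The barrier comes now. Unless the sentence names something else, read every energy as electronic energy at ωB97M-V/def2-TZVP on geometries from B3LYP-D3(BJ)/def2-SVP in the gas phase and every barrier as measured from the reactant at its lowest located minimum. In the calculation, from the trimethylsiloxy member to the 2-furyl member the barrier in electronic energy above the reactant at its lowest located minimum at ωB97M-V/def2-TZVP//B3LYP-D3(BJ)/def2-SVP in the gas phase goes up by 3.9 kcal/mol, from 29.4 kcal/mol to 33.3 kcal/mol.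

Next I go to the transition states. By bond order is meant the Wiberg bond order in the IAO basis, by charge the IAO charge, at B3LYP-D3(BJ)/def2-SVP. I take C3-S1, the bond on the atom beside C5, and then C6-S1, and I hold the pair against each other in one member at a time. For the group with the silicon, C6-S1 is further along than C3-S1 at the transition state of the trimethylsiloxy member. I ask the same of the furan ring, and C6-S1 is further along than C3-S1 at the transition state of the 2-furyl member. Now I set the two side by side: the two members are about the same in the share of its change in bond order that C6-S1 has made, the share of its change in bond order that C3-S1 has made, the charge on C6 and the charge on S1, all at the transition state.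

Where on the path does the saddle point stand? The transition state is central in both members.

I go back to C3, the atom beside the group on C5. The charge on C3 at the transition state of the 2-furyl member, -0.38 e, is more positive than that at the transition state of the trimethylsiloxy member, -0.41 e.

Where does each member end, once the sulfur has left? The reaction energy in electronic energy between the separate, relaxed molecules of the two sides at ωB97M-V/def2-TZVP//B3LYP-D3(BJ)/def2-SVP in the gas phase for the trimethylsiloxy member, 16.6 kcal/mol, is lower than that for the 2-furyl member, 20.1 kcal/mol.

The calculation has one more pair of barriers for me to set beside the first. The barrier in electronic energy above the reactant at its lowest located minimum at B3LYP-D3(BJ)/def2-SVP in the gas phase for the 2-furyl member, 19.6 kcal/mol, is higher than that for the trimethylsiloxy member, 15.1 kcal/mol.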